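Take `[H]/N=[C:1](/C)[O:7][CH:2]1C[CH2:3]1>>[H]/N=[C:1](/C)[CH2:3]C[CH:2]=[O:7]`: C1-C3 has to be made, C2-C3 and C1-O7 have to be broken, and O7-C2 has to become a double bond. What does this step do to the molecule, and how far does its barrier depend on the calculation?

Sorted by what happens to the bonds, this step stands with steps that start from one molecule, from two public data sets, recomputed alike, in which likewise a carbon-carbon bond forms, a carbon-carbon bond breaks, a carbon-oxygen bond breaks and a carbon-oxygen single bond becomes a double bond. Of a structure only the changing bonds, and which of them have an atom in common, decide on membership; 10 non-hydrogen atoms is the largest member's size.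

The reactant is one neutral molecule, an imidate whose oxygen O7 links two carbons. C1 is the imine carbon: it carries a methyl group, a double bond to a nitrogen that bears one hydrogen, and a single bond to O7. On the other side of O7 stands C2, a ring carbon with one hydrogen. The ring is a cyclopropane made up of C2, the methylene carbon C3 and a further methylene carbon that has no label. C2-C3 is lost, so this three-membered ring opens. At the saddle point the reacting atoms C1, O7, C2 and C3 form a ring of four atoms. The product is an open chain. The new bond C1-C3 joins the imine carbon to the methylene carbon C3, and the chain runs on through the unlabelled methylene to C2. C2 now bears one hydrogen and a double bond to O7, which makes it an aldehyde carbon.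

Geometries from B3LYP-D3(BJ)/def2-SVP; on them electronic energies in the gas phase, barriers from the minimum at the reactant end of the path. This step's barrier is 76.8 kcal/mol at B3LYP-D3(BJ)/def2-SVP and 79.4 kcal/mol at ωB97M-V/def2-TZVP: it moves by +2.6 kcal/mol. For that change the class's median is +3.0 kcal/mol over 107 steps computed alike; eight of ten lie between +0.7 kcal/mol and +5.0 kcal/mol; this step lies inside that span. Take the barrier at B3LYP-D3(BJ)/def2-SVP of a next step computed alike and add the median of its class; the barrier at ωB97M-V/def2-TZVP should lie within 2.3 kcal/mol of that: the sum lay that near in eight of ten or more of the steps counted. With nothing added this step's barriers at B3LYP-D3(BJ)/def2-SVP and at ωB97M-V/def2-TZVP lie 2.6 kcal/mol apart; the sum with the median, 79.8 kcal/mol, is 0.4 kcal/mol off, within the allowance. This step is itself among the 107 steps counted.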